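On seeing `C[C:7](C)=[CH2:4].C=C(N)N[CH:8]=O>>C=C(N)N[C:8](=O)[C:7](C)(C)[CH3:4]`, the forecaster pictured one four-centre event. Partner A is `C=C(N)N[CH:8]=O`, which bears H8 and C8, and partner B is `[CH2:4]=[C:7](C)C`, which bears C4 and C7. As drawn, C8 is a formyl carbon on nitrogen, bearing H8 and a doubly bonded oxygen. C7 carries two methyl groups, and C4 is its methylene end. Two bonds form, C4-H8 and C7-C8; C8-H8 breaks; C7-C4 drops to a single bond.

How high should the climb be? The forecaster reasoned that an uncatalysed addition of this kind would be intrinsically difficult. The four-centre geometry should force the migrating hydrogen into a cramped bridging position. The orbital topology should also be unfavourable. Some relief was expected from polarity. The two methyl groups on C7 should stabilise positive charge there. The forecaster concluded that the barrier would stay under that of an unactivated hydrocarbon.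

What should the transition state look like? Four-centre transfers were thought to keep the heavy-atom bond long. The hydrogen should be roughly midway in its flight. The forecaster pictured C7-C8 as under way and unfinished. It reasoned that C8-H8 would be stretched and still present. With the hydrogen in mid-flight, the forecaster judged the transition state central.

Does a single saddle point connect the two ends? The path runs in one stage. The saddle point has a single imaginary frequency of 1294i cm-1.

How high is that saddle point? The energies need a common footing: energies are given in electronic energy at ωB97M-V/def2-TZVP//B3LYP-D3(BJ)/def2-SVP in the gas phase, unless something else is named, and a barrier is counted from the complex of the two partners. With the saddle point and the minima on both sides kept as optimised at B3LYP-D3(BJ)/def2-SVP, the barrier in electronic energy above the complex of the two partners in the gas phase comes to 77.1 kcal/mol at B3LYP-D3(BJ)/def2-SVP, 75.7 kcal/mol at M06-2X/def2-TZVP and 75.9 kcal/mol at ωB97M-V/def2-TZVP. On the height of the climb, the blind forecast of 52.0 kcal/mol for the barrier in electronic energy above the complex of the two partners at ωB97M-V/def2-TZVP//B3LYP-D3(BJ)/def2-SVP in the gas phase lies 23.9 kcal/mol under the calculated value.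

What does it cost to bring each partner into its saddle-point shape? The electronic distortion energy of partner A at B3LYP-D3(BJ)/def2-SVP in the gas phase, 48.3 kcal/mol, is larger than that of partner B, 14.2 kcal/mol. Next comes an electronic interaction energy of 11.1 kcal/mol between the two distorted partners at the transition state at B3LYP-D3(BJ)/def2-SVP in the gas phase.

Where does the step end? It closes with a reaction energy of -18.6 kcal/mol in electronic energy between the minima at the two ends of the path at ωB97M-V/def2-TZVP//B3LYP-D3(BJ)/def2-SVP in the gas phase.

What are the lengths of the bonds in play? The new carbon-carbon bond comes first, with C7-C8 measuring 1.90 Å at the transition state and C7-C8 measuring 1.55 Å at the product end of the path. The blind forecast of 2.15 Å for C7-C8 at the transition state is 0.25 Å longer than the calculated value.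

The bond that H8 leaves is the next question. The path opens with C8-H8 measuring 1.12 Å at the reactant end of the path, and the saddle point has C8-H8 measuring 1.26 Å at the transition state. For this distance, the forecast of 1.45 Å for C8-H8 is 0.19 Å longer than the calculated value.

The bond that H8 reaches remains. The optimised saddle point has C4-H8 measuring 1.50 Å, and the path ends with C4-H8 measuring 1.10 Å at the product end of the path.

How far has each bond come at the saddle point? A word on terms comes in here: by bond order is meant the Wiberg bond order in the IAO basis, by charge the IAO charge, at B3LYP-D3(BJ)/def2-SVP. The two forming bonds show C4-H8 with a bond order of 0.29 at the transition state and C7-C8 with a bond order of 0.51. The bond that H8 leaves shows C8-H8 with a bond order of 0.55, and the old double bond shows C7-C4 with a bond order of 1.19. C4-H8 has made 30% of its change in bond order, C7-C8 has made 55% of its change in bond order and C8-H8 has made 38% of its change in bond order. On average the three forming and breaking bonds stand at 41% of their change in bond order. The saddle point has a synchronicity of 0.83 at the transition state.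

What, then, is the look of this saddle point? The blind forecast that the transition state would be central holds: this is a central transition state.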